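Student: What can I read from this chain-to-ring step, starting at its structures?

Tutor: Start with the two sides as drawn, `O=[C:7]=[CH:8]/[CH:2]=[CH:3]\[CH:5]=[CH:9]\Cl>>O=[C:7]1[CH:8]=[CH:2][CH:3]=[CH:5][C@@H:9]1Cl`.

As drawn, from left to right, this step is a six-electron ring closure of a dienylketene to a cyclohexa-2,4-dienone.

On the left stands an open chain with two reacting ends. C7 is the ketene carbon and bears the oxygen, and C9, at the other end of the chain, bears the chlorine and one hydrogen. Four carbons lie between these ends: C8, C2, C3 and C5. On the right stands a cyclic ketone with a six-membered ring, and every carbon of the chain is a ring atom there. C7 is the carbonyl carbon of that ketone, and C9 is drawn as a stereocentre right beside it. The new bond is C7-C9, which closes the ring. No atom leaves, and no link between two atoms is gone. C7-C8 drops to a single bond. C2-C3 drops to a single bond. C5-C9 drops to a single bond. C8-C2 rises to a double bond. C3-C5 rises to a double bond.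

Geometries, harmonic frequencies and energies are all computed at B3LYP-D3(BJ)/def2-SVP in the gas phase; throughout this class one molecule becomes another; for both reaction energies the reactant side's energy is taken off the product side's: a difference between the minima at the two ends of the path; 298.15 K, every species an ideal gas at 1 atm. This step has an electronic reaction energy of -24.0 kcal/mol; in free energy it stands at -20.4 kcal/mol: a correction of +3.6 kcal/mol. This correction is made of +1.3 kcal/mol in zero-point energy and thermal enthalpy and +2.3 kcal/mol in the entropy term. Over all 550 computed steps in which one molecule becomes another, whatever their class, none larger than 23 non-hydrogen atoms, the corrections centre on a median of +0.7 kcal/mol, with four in five between -1.8 kcal/mol and +3.6 kcal/mol; so a step of no known class is estimated by its electronic reaction energy plus 0.7 kcal/mol, with 2.9 kcal/mol as the margin. Narrowed to this class (67 counted steps) the median correction is +2.8 kcal/mol and four in five fall between +2.4 kcal/mol and +3.3 kcal/mol; the step told here stands over that range. The reaction energy in free energy of a further step of this class is estimated by its electronic reaction energy plus 2.8 kcal/mol, the margin being 0.5 kcal/mol, that range's farthest reach from its median; both margins are on the correction between the two kinds of energy, neither on the level's own error. Here the rule by the count of molecules yields -23.3 kcal/mol and the calculation -20.4 kcal/mol: a gap of 2.9 kcal/mol, inside that rule's margin of 2.9 kcal/mol. With the class's median instead, -24.0 kcal/mol plus 2.8 kcal/mol makes -21.2 kcal/mol, 0.8 kcal/mol away from the computed -20.4 kcal/mol, outside the class's margin of 0.5 kcal/mol; on this step the class's rule is the closer of the two.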